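`C[N:4](C)[C@@:3]1(CC2CCCC2)[N:5]=[N:8]1`

Two groups sit on the ring carbon C3 of the diazirine `C[N:4](C)[C:3]1(CC2CCCC2)[N:5]=[N:8]1`: a dimethylamino group attached through N4 and a cyclopentylmethyl group attached through its methylene carbon. The ring of the diazirine has three atoms. C3 is its only carbon, and N5 and N8 are joined by a double bond. The step is drawn as `C[N:4](C)[C@@:3]1(CC2CCCC2)[N:5]=[N:8]1>>C[N:4](C)[C:3]CC1CCCC1.[N:5]#[N:8]`. The step drawn here, read from left to right, is a loss of dinitrogen from a diazirine to a carbene.

As drawn, two bonds break, C3-N5 and C3-N8, and the two nitrogens leave as dinitrogen, drawn with a triple bond. C3 keeps N4 and the methylene carbon. N5 and N8 are drawn alike, which leaves a plain question open: are the two breaking bonds equally long at the saddle point? The path begins with C3-N5 at 1.47 Å at the reactant end of the path and C3-N8 at 1.49 Å. The optimised transition state has C3-N5 at 1.67 Å and C3-N8 at 1.97 Å at the transition state.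

Lengths alone give no measure of progress, and bond orders are the next thing to consult. The charges are IAO charges and the bond orders are of Wiberg's kind, in the IAO basis, at B3LYP-D3(BJ)/def2-SVP. How far has each breaking bond come? The bond order of C3-N5 at the transition state, 0.74, is larger than that of C3-N8, 0.53. C3-N5 has made 21% of its change in bond order at the transition state, and C3-N8 has made 42% of its change in bond order. At the transition state, C3-N8 is further along than C3-N5. And what of the bond within the departing nitrogens, and of N4-C3, which is drawn single on both sides? The same structure has N5-N8 with a bond order of 2.25 at the transition state and N4-C3 with a bond order of 1.33.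

Does the charge on the reacting atoms shift along the way? The path runs from a charge of 0.23 e on C3 at the reactant end of the path to a charge of 0.07 e on C3 at the transition state. It runs from a charge of -0.10 e on N5 at the reactant end of the path to a charge of -0.07 e on N5 at the transition state, and from a charge of -0.10 e on N8 at the reactant end of the path to a charge of -0.16 e on N8 at the transition state.

Where between reactant and products does the saddle point lie? On average the two breaking bonds stand at 31% of their change in bond order. The transition state is early, and along the path the bonds change in one stage.

There remain the height of the climb and the place where the step ends. Unless something else is named, an energy here is an electronic energy at ωB97M-V/def2-TZVP on geometries from B3LYP-D3(BJ)/def2-SVP in the gas phase, and a barrier is counted from the reactant at its lowest located minimum. The calculation gives a 19.8 kcal/mol barrier in electronic energy above the reactant at its lowest located minimum at ωB97M-V/def2-TZVP//B3LYP-D3(BJ)/def2-SVP in the gas phase. The step closes with a reaction energy in electronic energy between the separate, relaxed molecules of the two sides at ωB97M-V/def2-TZVP//B3LYP-D3(BJ)/def2-SVP in the gas phase that comes to -20.2 kcal/mol.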